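At the reactant end of the path stand two molecules, `CC(C)(C)[N+:7](=[CH2:6])[O-:9]` and `c1csc([C:8]#[CH:3])c1`, and no bond joins them. In the nitrone, N7 carries a tert-butyl group and a formal positive charge; it is double-bonded to the methylene carbon C6 and single-bonded to O9, which carries a formal negative charge. In the alkyne, C8 and C3 share a triple bond; C8 bears a thiophene ring, attached at the ring carbon next to sulfur, and C3 bears the terminal hydrogen. The product end is `CC(C)(C)[N:7]1[CH2:6][C:8](c2cccs2)=[CH:3][O:9]1`, a neutral molecule with a new ring of five atoms: N7, C6, C8, C3 and O9, in that sequence around the ring. The step drawn here, read from left to right, is a 1,3-dipolar cycloaddition of a nitrone to an alkyne.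

Setting the two sides of the drawing against each other gives the bookkeeping. C6-C8 forms and O9-C3 forms, so the methylene carbon binds the alkyne carbon that bears the thiophene ring, and the oxygen binds the terminal alkyne carbon. C6-N7 drops to a single bond. C8-C3 drops to a double bond. As drawn, N7 and O9 remain neighbours, now as ring members, C3 keeps its hydrogen, and C6 keeps its two hydrogens. Two distances trace the reaction: C6 to C8 and O9 to C3.

Unless the sentence names something else, read every energy as electronic energy at B3LYP-D3(BJ)/def2-SVP in the gas phase and every barrier as measured from the complex of the two partners. The bond orders are of Wiberg's kind, in the IAO basis.

On the climb, for the atom pairs C6 with C8 and O9 with C3, 24% into the stretch of the path in which the bonds change, the electronic energy at B3LYP-D3(BJ)/def2-SVP in the gas phase stands at 12.1 kcal/mol above the complex of the two partners; C6-C8 is 2.50 Å long (bond order 0.13), O9-C3 is 2.22 Å long (0.17). Where does the transition state lie? The transition state lies at 44% of the stretch of the path in which the bonds change. How high is it? The calculation finds a 15.5 kcal/mol barrier at B3LYP-D3(BJ)/def2-SVP in the gas phase, in electronic energy, above the complex of the two partners, and beside it an 18.6 kcal/mol barrier at ωB97M-V/def2-TZVP//B3LYP-D3(BJ)/def2-SVP in the gas phase, in electronic energy, above the complex of the two partners. How far have the two new bonds come at that saddle point? The two forming bonds have made 33% of their change in bond order at the transition state, on average: by that measure (under 40% early, over 60% late) it is early; where it lies on the way, in per cent of the stretch, is another measure. Which of them has come further there? O9-C3 and C6-C8 are about equally far along at the transition state. And over the whole stretch, do C6-C8 and O9-C3 change one after the other or together? Along the path C6-C8 and O9-C3 change together. Along the path the bonds change in one stage.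

Beyond the transition state, attention stays on C6-C8 and O9-C3: 76% into the stretch of the path in which the bonds change, the electronic energy at B3LYP-D3(BJ)/def2-SVP in the gas phase stands at 4.1 kcal/mol below the complex of the two partners; C6-C8 is 1.85 Å long (bond order 0.78), O9-C3 is 1.65 Å long (0.82). The path goes on beyond the point at 76% of that stretch: the energy there is still 37.3 kcal/mol above the minimum at the product end of the path. The step comes out with a reaction energy of -41.4 kcal/mol at B3LYP-D3(BJ)/def2-SVP in the gas phase, in electronic energy, between the minima at the two ends of the path.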